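We begin at the reactant end of the path, with the reaction written across the board: `C[N:4]=[N+:5]=[N-:9].Fc1ccc(C[C:7]#[CH:1])cc1>>C[n:4]1[n:5][n:9][c:7](Cc2ccc(F)cc2)[cH:1]1`. The step drawn here, read from left to right, is a 1,3-dipolar cycloaddition of an azide to an alkyne.

Let us walk along the left side. In the azide the chain of three nitrogens runs N4, N5, N9, with a methyl group on N4, a formal positive charge on N5 and a formal negative charge on N9. N4-N5 and N5-N9 are drawn as double bonds. In the alkyne, C1-C7 is drawn as a triple bond; C1 carries the terminal hydrogen, and C7 carries a methylene group that leads on to a benzene ring with a fluorine para to it.

Now the right side. We find a ring of five atoms, running N4, N5, N9, C7, C1 and back to N4. The methyl group stays on N4, the methylene group stays on C7, and the hydrogen stays on C1. Comparing the two sides, we count two new bonds: N4-C1 forms, and N9-C7 forms. Each end of the azide chain finds one end of the alkyne, with N4 going to the carbon that bears the hydrogen and N9 going to the carbon that bears the methylene group.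

That much the drawing hands us. It leaves open where the energy peaks, how high the peak stands, and how the two new bonds share out their change, and we take these in turn as we walk. We need two conventions on the board for that. What follows is electronic energy at B3LYP-D3(BJ)/def2-SVP in the gas phase wherever nothing else is named, with each barrier counted from the complex of the two partners. Bond orders are Wiberg bond orders in the IAO basis.

We put a finger on the two pairs of atoms that must end up bonded, N4 with C1 and N9 with C7: at 25% of the stretch of the path in which the bonds change the electronic energy at B3LYP-D3(BJ)/def2-SVP in the gas phase is 18.6 kcal/mol above the complex of the two partners, with N4-C1 at 2.23 Å (bond order 0.22), N9-C7 at 2.26 Å (0.22).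

Where does the transition state lie? 31% of the stretch of the path in which the bonds change lies before the transition state.

How high does it stand? The calculation gives an 18.9 kcal/mol barrier above the complex of the two partners, in electronic energy at B3LYP-D3(BJ)/def2-SVP in the gas phase. Beside that stands a 23.1 kcal/mol barrier above the complex of the two partners, in electronic energy at ωB97M-V/def2-TZVP//B3LYP-D3(BJ)/def2-SVP in the gas phase.

How far have N4-C1 and N9-C7 come at that saddle point? Early or late is judged here by the bond orders: on average the two forming bonds have come 22% of their way at the transition state (early under 40%, late over 60%), which makes it early; the place on the way, in per cent of the stretch, is a second measure.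

Is one of the two ahead of the other there? N4-C1 and N9-C7 are about equally far along at the transition state.

And along the path, do N4-C1 and N9-C7 change together, or one after the other? Along the path N4-C1 and N9-C7 change together. Along the path the bonds change in one stage.

We stay with N4-C1 and N9-C7 and go on along the path: at 98% of the stretch of the path in which the bonds change the electronic energy at B3LYP-D3(BJ)/def2-SVP in the gas phase is 50.6 kcal/mol below the complex of the two partners, with N4-C1 at 1.45 Å (bond order 1.18), N9-C7 at 1.42 Å (1.25).

At 98% of that stretch the path is not yet at its end: the energy there lies 20.9 kcal/mol above the minimum at the product end of the path. The step as drawn comes out with a -71.5 kcal/mol reaction energy between the minima at the two ends of the path, in electronic energy at B3LYP-D3(BJ)/def2-SVP in the gas phase.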